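In `C[CH:2]=[N+:7]=[N-:8].COC(=O)[C:4]1=[CH:9]C(=O)C=CC1=O>>COC(=O)[C@:4]12C(=O)C=CC(=O)[C@H:9]1[N:8]=[N:7][C@H:2]2C`, the groups at the reacting atoms can be read directly from the drawing: C2 of diazoethane bears a methyl group and a hydrogen, C4 of the quinone bears a methyl ester group, and C9 bears a hydrogen. The step drawn here, read from left to right, is a 1,3-dipolar cycloaddition of a diazo compound to an alkene. In the diazo partner `C[CH:2]=[N+:7]=[N-:8]`, C2, N7 and N8 form a chain drawn with two double bonds, with a formal positive charge on N7 and a formal negative charge on the terminal atom N8. The partner `COC(=O)[C:4]1=[CH:9]C(=O)C=CC1=O` is a six-membered ring with two ketone groups, and C4 and C9 are the doubly bonded ring carbons, each with a ketone carbon as its ring neighbour. The product `COC(=O)[C@:4]12C(=O)C=CC(=O)[C@H:9]1[N:8]=[N:7][C@H:2]2C` contains two new bonds. C2-C4 forms between the carbon end of the diazo chain and the ester-bearing ring carbon, and N8-C9 forms between the terminal nitrogen and the ring carbon bearing hydrogen. None of the drawn connections is gone, but C2-N7 drops to a single bond and C4-C9 drops to a single bond. N7 and N8 are drawn with a double bond between them in the product, and neither carries a formal charge there. The five-membered ring of the product contains C2, N7, N8, C9 and C4, and it shares the C4-C9 bond with the six-membered ring. C4 now has four carbon neighbours: the ester carbon, a ketone carbon, C9 and C2. C9 holds its hydrogen, a ketone carbon, C4 and N8, while C2 holds its methyl group, its hydrogen, N7 and C4. Electronic energies in the gas phase are used throughout; each reaction energy is taken between the separate, relaxed molecules of the two sides; the geometries come from B3LYP-D3(BJ)/def2-SVP and stay the same at both levels. The reaction energy of this step is -30.1 kcal/mol at B3LYP-D3(BJ)/def2-SVP, -37.1 kcal/mol at ωB97M-V/def2-TZVP: the reaction energy shifts by -7.0 kcal/mol. For this class (719 counted steps), shifts run from -7.4 kcal/mol to -4.4 kcal/mol in eight cases of ten, with a median of -5.9 kcal/mol; this step is among those counted and lies inside that span. Given a further step of the class, take 5.9 kcal/mol off the value at B3LYP-D3(BJ)/def2-SVP, and the result estimates that step's reaction energy at ωB97M-V/def2-TZVP; 1.5 kcal/mol is the margin, that span's farthest reach from its median; the margin is on the shift between the two levels alone, not on how accurate either level is. For this step the rule yields -30.1 kcal/mol less 5.9 kcal/mol, that is -36.0 kcal/mol; the calculation at ωB97M-V/def2-TZVP has -37.1 kcal/mol; the two values lie 1.1 kcal/mol apart, inside the margin.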